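Notes on a pair: the methoxy member, `C/[N+:1]([CH2-:8])=[CH:3]/[C:10](C)=[O:5].CO[C:2]#[CH:4]>>CO[C:2]1=[CH:4][CH2:8][N:1](C)[C@H:3]1[C:10](C)=[O:5]`, and the trifluoromethyl member, `C/[N+:1]([CH2-:8])=[CH:3]/[C:10](C)=O.FC(F)(F)[C:2]#[CH:4]>>C[N:1]1[CH2:8][CH:4]=[C:2](C(F)(F)F)[C@@H:3]1[C:10](C)=O`. The two reactions shown share their class: either one, taken from left to right as drawn, is a 1,3-dipolar cycloaddition of an azomethine ylide to an alkyne.

One thing differs between the two structures: the group on C2, methoxy in the methoxy member and trifluoromethyl in the trifluoromethyl member. The left-hand side of each holds two molecules. One is the same ylide in both members: N1 carries a methyl group and the formal plus charge, C8 is a methylene end with the formal minus charge, and C3, double-bonded to N1, bears an acetyl group through C10. The other is a terminal alkyne, with C2 triple-bonded to C4 and the hydrogen on C4. The right-hand side of each is one neutral molecule with a single five-membered ring that contains one nitrogen. Two bonds form, C3-C2 and C8-C4, and they close that ring. C2-C4, a triple bond on the left, is a double bond on the right. The carbon-nitrogen double bond at C3 is a single bond on the right, and the formal charges are gone. The changed group sits directly on C2, an atom whose bonds change: on an alkyne carbon on the left, on a ring carbon of the double bond on the right.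

The four reaction energies are electronic energies, computed for the gas phase; for both members the reaction energy is taken between the separate, relaxed molecules of the two sides, right-hand side less left-hand side; which member has the lower, that is the more negative, reaction energy is said only for differences above 1.0 kcal/mol; structures are not part of the comparison: reactants and products are those optimised at B3LYP-D3(BJ)/def2-SVP for both levels. The methoxy member has a reaction energy of -76.9 kcal/mol at B3LYP-D3(BJ)/def2-SVP, the trifluoromethyl member one of -76.3 kcal/mol: too close to call, the difference being 0.6 kcal/mol. For the reaction energy at ωB97M-V/def2-TZVP the calculation returns -79.6 kcal/mol for the methoxy member and -78.0 kcal/mol for the trifluoromethyl member; the difference comes to 1.6 kcal/mol, and the lower value belongs to the methoxy member. The difference, the trifluoromethyl member's reaction energy less the methoxy member's, is what a formal exchange would cost or give: the trifluoromethyl member's reaction forwards together with the methoxy member's backwards. From B3LYP-D3(BJ)/def2-SVP to ωB97M-V/def2-TZVP, -2.7 kcal/mol is the shift of the methoxy member's reaction energy and -1.7 kcal/mol that of the trifluoromethyl member's: the difference goes from +0.6 kcal/mol to +1.6 kcal/mol, a change of 1.0 kcal/mol. The count for this class covers 876 pairs built from 582 reactions: 0.9 kcal/mol is the median size of a difference's change, 3.6 kcal/mol that of a reaction energy's shift; in eight pairs out of ten the change is 2.0 kcal/mol or less; of 763 pairs with a lower member at B3LYP-D3(BJ)/def2-SVP, that member is still the lower at ωB97M-V/def2-TZVP in 737, the other one in 1, and the call is too close in 25; the pairs counted for the class include this pair. If a further pair from the class is to be judged, the difference at B3LYP-D3(BJ)/def2-SVP is kept as the estimate at ωB97M-V/def2-TZVP, with 2.0 kcal/mol either way covering eight cases out of ten; of the 763 ranked pairs the ranking survives in 737; for a single reaction energy the median shift is 3.6 kcal/mol: at least twice a difference's 0.9 kcal/mol; the counts compare one setting with the other and give no verdict on either level. In this pair the difference changes by 1.0 kcal/mol, within the rule's 2.0 kcal/mol; no ranking can be given at B3LYP-D3(BJ)/def2-SVP; at ωB97M-V/def2-TZVP the methoxy member is the lower.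

How often such an estimate holds was counted on some computed cases of the class; for further cases it may hold less often.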